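`Cl[C:4]#[N+:7][N-:9]c1ccccc1.C[C:1]#[CH:5]>>C[c:1]1[n:9](-c2ccccc2)[n:7][c:4](Cl)[cH:5]1`

`Cl[C:4]#[N+:7][N-:9]c1ccccc1.c1csc([C:1]#[CH:5])c1>>Cl[c:4]1[n:7][n:9](-c2ccccc2)[c:1](-c2cccs2)[cH:5]1`

Taken from left to right as drawn, each of the two reactions is a 1,3-dipolar cycloaddition of a nitrile imine to an alkyne.

The single change from one member to the other is the group on C1: a methyl group in the methyl member, and in the 2-thienyl member a thiophene ring joined through the ring carbon beside its sulfur. Each left-hand side holds two molecules. One of them is the same in both members: a chain of C4, N7 and N9, with chlorine on C4 and a phenyl group on N9, a triple bond between C4 and N7, a formal plus charge on N7 and a formal minus charge on N9. The other is a terminal alkyne, with C1 triple-bonded to C5 and a hydrogen on C5. Each right-hand side holds one molecule, built on a ring of five atoms: C1, N9, N7, C4 and C5. The right-hand side has two bonds that the left-hand side lacks, C4-C5 and N9-C1, and these two close the ring. The triple bonds C4-N7 and C5-C1 are gone, and each of those atom pairs stays joined by a ring bond. The formal charges on N7 and N9 are gone as well. On both sides the changed group is bonded directly to C1, an atom whose bonds change. On the left-hand side C1 is the alkyne carbon that bears no hydrogen; on the right-hand side it is the ring carbon between N9 and C5.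

One definition serves both members: right-hand side less left-hand side, taken between the separate, relaxed molecules of the two sides; the same structures, those optimised at B3LYP-D3(BJ)/def2-SVP, are used at both levels; only the level changes; the reaction energies stay electronic and in the gas phase; reaction energies are ranked with their signs, the more negative being the lower, and not ranked at 1.0 kcal/mol or less apart.

The methyl member has a reaction energy of -104.2 kcal/mol at B3LYP/def2-SVP, the 2-thienyl member one of -101.7 kcal/mol; the methyl member's reaction energy is the lower of the two, by 2.5 kcal/mol.

The reaction energies at B3LYP-D3(BJ)/def2-SVP are -111.4 kcal/mol (the methyl member) and -111.3 kcal/mol (the 2-thienyl member); with a difference of 0.1 kcal/mol no lower member is named.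

The 2-thienyl member's reaction energy less the methyl member's equals the energy of an exchange on paper, in which the 2-thienyl member's reaction runs forwards and the methyl member's backwards.

Between B3LYP/def2-SVP and B3LYP-D3(BJ)/def2-SVP the shifts in reaction energy are -7.2 kcal/mol for the methyl member, -9.6 kcal/mol for the 2-thienyl member; the difference between the two changes by 2.4 kcal/mol, from +2.5 kcal/mol to +0.1 kcal/mol.

The count for this class covers 190 pairs built from 199 reactions: a pair's difference changes by a median of 0.5 kcal/mol, against 7.4 kcal/mol for a reaction energy alone, both as sizes; in eight pairs out of ten the change is 1.1 kcal/mol or less; 147 pairs can be ranked at B3LYP/def2-SVP, and at B3LYP-D3(BJ)/def2-SVP the ranking is unchanged in 132, reversed in none and lost, as too close, in 15; this pair is one of the pairs counted for the class.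

Given a further pair from this class, the difference at B3LYP-D3(BJ)/def2-SVP can be put equal to the one at B3LYP/def2-SVP, a rule that is off by 1.1 kcal/mol or less eight times out of ten; of the 147 ranked pairs the ranking survives in 132; one reaction energy alone shifts by 7.4 kcal/mol in the median, at least double the 0.5 kcal/mol of a difference; what is measured is the change of level, not the error of either level.

For this pair the rule is off by 2.4 kcal/mol, a miss outside the 1.1 kcal/mol that covers eight pairs in ten; the methyl member lies lower at B3LYP/def2-SVP, while at B3LYP-D3(BJ)/def2-SVP no lower member can be named.

How often such an estimate holds was counted on some computed cases of the class; for further cases it may hold less often.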